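`C=C/[CH:1]=[N+:6](/C)[CH2-:9].NC(=O)[CH:2]=[CH2:8]`

The four reactions discussed here share one dipole, `C=C/[CH:1]=[N+:6](\[CH2-:9])C`. Its C1 carries a vinyl group and is drawn double-bonded to N6; N6 bears a methyl group and the formal positive charge; C9 is a methylene end with the formal negative charge. The partner in each case is a terminal alkene, with a methylene end at C8 and the varied group on C2. The carbamoyl partner `[CH2:8]=[CH:2]C(N)=O` has the carbonyl carbon of an amide group bonded directly to C2. The cyanomethyl partner `[CH2:8]=[CH:2]CC#N` has a methylene group between C2 and the cyano group. The trifluoromethyl partner `[CH2:8]=[CH:2]C(F)(F)F` has on C2 a carbon bearing three fluorine atoms. The methylseleno partner `[CH2:8]=[CH:2][Se]C` has a selenium atom on C2, and that selenium bears a methyl group. Grouped by the atom joined to C2, three members present carbon and one presents selenium. Among the three with carbon, a carbon-oxygen double bond stands next to C2 in the carbamoyl member alone, whereas the cyano group of the cyanomethyl member stands one methylene group away from C2.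

The reaction as drawn for the carbamoyl member is `C=C/[CH:1]=[N+:6](/C)[CH2-:9].NC(=O)[CH:2]=[CH2:8]>>C=C[C@H:1]1[N:6](C)[CH2:9][CH2:8][C@@H:2]1C(N)=O`. In all four members C1-C2 and C9-C8 form, closing a five-membered ring that contains C1, C2, C8, C9 and N6. In this ring C1-N6 drops to a single bond, and C2-C8 likewise drops to a single bond. The product of the carbamoyl member, `C=C[C@@H:1]1[C@@H:2](C(N)=O)[CH2:8][CH2:9][N:6]1C`, has the varied group on the ring carbon C2, bonded to C1, which keeps the vinyl group. The varied group thus sits on an atom of the new bond C1-C2, whereas C8, the other alkene carbon, bears hydrogen atoms alone as drawn in the partner.

The forecaster reasoned that the dipole would be electron-rich and that the barrier would depend mainly on how low the empty orbital of the alkene lay. Groups conjugated to the alkene should lower the barrier most, and inductive withdrawal should lower it less. The forecaster expected that the carbamoyl member would have the lowest barrier, because the amide carbonyl should pull the empty orbital down through conjugation. The forecaster judged that the trifluoromethyl member would come next, since strong inductive withdrawal should pull that orbital down without conjugation. The forecaster reasoned that the methylseleno member would come third. It thought that the selenium lone pair would do little for a reaction that needed a low empty orbital, but it judged that the polarizability of selenium would give some compensation. The forecaster expected that the cyanomethyl member would have the highest barrier, since the saturated carbon should insulate the cyano group and leave an essentially unactivated alkene.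

For the energies that come now, energies are given in electronic energy at ωB97M-V/def2-TZVP//B3LYP-D3(BJ)/def2-SVP in the gas phase and a barrier is counted from the separated molecules, unless something else is named. The members are compared by their endo transition states, and the exo ones are left out. The blind forecast that the barriers would rise in the order the carbamoyl member, the trifluoromethyl member, the methylseleno member and the cyanomethyl member holds as far as the calculation tells them apart: in rising order of the barrier in electronic energy above the separated molecules at ωB97M-V/def2-TZVP//B3LYP-D3(BJ)/def2-SVP in the gas phase: the carbamoyl member, -8.2 kcal/mol; the trifluoromethyl member, -4.1 kcal/mol; the methylseleno member, -0.8 kcal/mol, and the cyanomethyl member, -0.5 kcal/mol, about the same. Across the series the calculation leaves a range of 7.7 kcal/mol between the lowest and the highest value of the barrier in electronic energy above the separated molecules at ωB97M-V/def2-TZVP//B3LYP-D3(BJ)/def2-SVP in the gas phase in the series. Beside it stands a range of 9.2 kcal/mol between the lowest and the highest value of the barrier in electronic energy above the separated molecules at B3LYP-D3(BJ)/def2-SVP in the gas phase in the series.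

How close do C9 and C8 stand at the transition state? In rising order of the length of C9-C8 at the transition state: the cyanomethyl member, 2.27 Å, and the carbamoyl member, 2.30 Å, and the methylseleno member, 2.30 Å, about the same; the trifluoromethyl member, 2.35 Å. The next measures are bond orders and charges: charges are IAO charges and bond orders are Wiberg bond orders in the IAO basis, at B3LYP-D3(BJ)/def2-SVP. The transition state is early in all four members. In the individual members, on average the two forming bonds stand at 18% of their change in bond order at the transition state of the carbamoyl member, and on average the two forming bonds stand at 28% of their change in bond order at the transition state of the cyanomethyl member. Of the other two, on average the two forming bonds stand at 20% of their change in bond order at the transition state of the trifluoromethyl member, and on average the two forming bonds stand at 22% of their change in bond order at the transition state of the methylseleno member.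

How evenly do the two forming bonds change? The calculation gives a synchronicity of 0.56 at the transition state of the carbamoyl member beside a synchronicity of 0.81 at the transition state of the cyanomethyl member. The remaining members show a synchronicity of 0.74 at the transition state of the trifluoromethyl member and a synchronicity of 0.76 at the transition state of the methylseleno member.

The carbon that carries the varied group comes next. In rising order of the charge on C2 at the transition state: the methylseleno member, -0.32 e; the trifluoromethyl member, -0.25 e, and the carbamoyl member, -0.24 e, about the same; the cyanomethyl member, -0.19 e. The methylene end C8 of the same alkene carries a charge of -0.26 e on C8 at the transition state of the carbamoyl member and a charge of -0.30 e on C8 at the transition state of the cyanomethyl member. In the remaining pair it carries a charge of -0.28 e on C8 at the transition state of the trifluoromethyl member and a charge of -0.29 e on C8 at the transition state of the methylseleno member. Does the charge on C2 go along with the barrier here?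

Among the four members, in two of the four pairs that differ in both, the lower barrier in electronic energy above the separated molecules at ωB97M-V/def2-TZVP//B3LYP-D3(BJ)/def2-SVP in the gas phase goes with the more negative charge on C2 at the transition state, in the other two with the less negative: the two do not go one way together; in one further pair the barrier differs though that charge does not.

Now the reaction energies. Set out across the members, in rising order of the reaction energy in electronic energy between the separate, relaxed molecules of the two sides at ωB97M-V/def2-TZVP//B3LYP-D3(BJ)/def2-SVP in the gas phase: the trifluoromethyl member, -72.5 kcal/mol; the cyanomethyl member, -71.1 kcal/mol, and the carbamoyl member, -70.6 kcal/mol, about the same; the methylseleno member, -68.5 kcal/mol. And does the barrier go with the reaction energy?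

Among the four members, in three of the four pairs that differ in both, the lower barrier in electronic energy above the separated molecules at ωB97M-V/def2-TZVP//B3LYP-D3(BJ)/def2-SVP in the gas phase goes with the lower reaction energy between the separate, relaxed molecules of the two sides, in the other one with the higher; in one further pair the barrier differs though the reaction energy does not.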